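We start with what the board shows: `C[C@H:5](c1ccoc1)[OH:6].COC[CH:7]=[O:1]>>C[C:5](c1ccoc1)=[O:6].COC[CH2:7][OH:1]`. On C5 of the alcohol sit a methyl group, a furan ring, H5 and the oxygen O6, which carries H6. Facing it stands the aldehyde `COC[CH:7]=[O:1]`, where C7 carries a methoxymethyl group and a double bond to O1. As drawn, H5-C5 and O6-H6 break. H5-C7 and H6-O1 form. We end at `CC(=O)c1ccoc1` and `COCCO`.

Now we make the change. The second aldehyde is `[O:1]=[CH:7]C1CC1`, with a cyclopropyl ring on C7 where the methoxymethyl group stood. The group we vary sits directly on an atom that gains a bond.

The forecaster reasoned that hydride delivery to C7 would be the difficult part of the exchange, so the electrophilicity of C7 should decide the matter. The forecaster reasoned that the cyclopropyl ring would donate electrons through its bent bonds, and that it would stabilise the aldehyde and make C7 a poorer electrophile. The methoxymethyl group should do the opposite, with its ether oxygen pulling electrons inductively and leaving C7 more positive. The forecaster expected the methoxymethyl aldehyde to be the better hydride acceptor and to show the lower barrier. The forecaster guessed a size for the gap as well.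

Now the energies. What follows is electronic energy at ωB97M-V/def2-TZVP on geometries from B3LYP-D3(BJ)/def2-SVP in the gas phase, with each barrier counted from the separated molecules, wherever nothing else is named. In the calculation, the barrier in electronic energy above the separated molecules at ωB97M-V/def2-TZVP//B3LYP-D3(BJ)/def2-SVP in the gas phase of the cyclopropyl member lies 4.8 kcal/mol above that of the methoxymethyl member. The blind forecast that the methoxymethyl member would have the lower barrier holds: the barrier in electronic energy above the separated molecules at ωB97M-V/def2-TZVP//B3LYP-D3(BJ)/def2-SVP in the gas phase for the cyclopropyl member, 25.9 kcal/mol, is higher than that for the methoxymethyl member, 21.1 kcal/mol. As for the size of that gap, the blind forecast of 2.0 kcal/mol for the gap by which the methoxymethyl member would lie below the other, both barriers taken in electronic energy above the separated molecules at ωB97M-V/def2-TZVP//B3LYP-D3(BJ)/def2-SVP in the gas phase, came out 2.8 kcal/mol too small.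

Let us look at the two transition states, and we fix our terms here: by bond order is meant the Wiberg bond order in the IAO basis, by charge the IAO charge, at B3LYP-D3(BJ)/def2-SVP. The group we changed stands on C7. The bonds to ask about next are those of H5, the hydrogen travelling to C7. H5-C5 and H5-C7 are about equally far along at the transition state of the methoxymethyl member, and H5-C5 and H5-C7 are about equally far along at the transition state of the cyclopropyl member. Then we turn to H6, travelling from O6 to O1. H6-O1 and O6-H6 are about equally far along at the transition state of the methoxymethyl member, and at the transition state of the cyclopropyl member, H6-O1 and O6-H6 are about equally far along. What about the place of the saddle point on the path? The transition state is central in both members.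

Now we set the two saddle points side by side, bond progress and charges alike: the two members are about the same in the mean share of their change in bond order that the four forming and breaking bonds have made, the charge on H5, the charge on C5, the charge on O6, the charge on H6, the charge on C7, the charge on O1 and the synchronicity, all at the transition state. Where does the step end? The reaction energy in electronic energy between the separate, relaxed molecules of the two sides at ωB97M-V/def2-TZVP//B3LYP-D3(BJ)/def2-SVP in the gas phase for the cyclopropyl member, -3.9 kcal/mol, is higher than that for the methoxymethyl member, -10.7 kcal/mol. We take one more look at the barriers: the barrier in electronic energy above the separated molecules at B3LYP-D3(BJ)/def2-SVP in the gas phase for the cyclopropyl member, 16.5 kcal/mol, is higher than that for the methoxymethyl member, 11.7 kcal/mol.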